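What sits at the reacting atoms of the step `[CH:1]#[N+:4][CH2-:5].CC(C)(C)OC[C:7]#[CH:6]>>CC(C)(C)OC[C:7]1=[CH:6][CH2:5][N:4]=[CH:1]1`, and which bonds are new and which are gone on its product side?

The step drawn here, read from left to right, is a 1,3-dipolar cycloaddition of a nitrile ylide to an alkyne.

The ylide `[CH:1]#[N+:4][CH2-:5]` is a chain of three heavy atoms: C1 bears one hydrogen, N4 carries the formal positive charge, and C5 is a methylene end with the formal negative charge. The alkyne `[CH:6]#[C:7]COC(C)(C)C` is a tert-butyl ether. Its terminal carbon C6 bears one hydrogen, and C7 bears the methylene group that leads through oxygen to the tert-butyl group. The product `CC(C)(C)OCC1=CCN=C1` is a single molecule with a five-membered ring of four carbons and one nitrogen.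

Two bonds form between the two molecules. C1-C7 joins the hydrogen-bearing end of the ylide to the substituted alkyne carbon, and C5-C6 joins the methylene end to the terminal alkyne carbon. No pair of bonded atoms comes apart; what is gone on the product side is one of the three bonds in each triple bond. C7-C6 is drawn triple in the alkyne and double in the product, and the triple bond between C1 and N4 in the ylide is likewise drawn double in the product. There, C1 and N4 are the carbon and nitrogen of an imine, in a molecule that is neutral at every atom.

The class is one in which two molecules become one; the geometries, the harmonic frequencies and the energies all come from one level, B3LYP-D3(BJ)/def2-SVP in the gas phase; each reaction energy is the difference between the separate, relaxed molecules of the two sides: what the product side has, less what the reactant side has; 298.15 K, every species an ideal gas at 1 atm.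

This step's reaction energy: -94.1 kcal/mol in electronic energy, -76.2 kcal/mol in free energy; the correction is +17.9 kcal/mol.

+13.3 kcal/mol is the entropy term by itself: two freely moving molecules have become one, which trades translation and rotation for vibration; the rest of the correction, +4.6 kcal/mol, is zero-point energy and thermal enthalpy.

Class aside, over 22,021 computed steps in which two molecules become one, none larger than 28 non-hydrogen atoms, the median of the corrections is +18.1 kcal/mol and four in five fall between +16.1 kcal/mol and +19.7 kcal/mol; for a similar step of a class not counted here: add 18.1 kcal/mol to its electronic reaction energy; margin 2.0 kcal/mol. That margin comes from the classes counted, most of them cycloadditions, and does not hold for every class: many steps that join two molecules add only about 15 kcal/mol.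

Within the class, over 296 counted steps, the correction has its median at +19.5 kcal/mol; +18.7 kcal/mol to +20.5 kcal/mol holds four of five; this step lies under that range.

With the class known, add 19.5 kcal/mol to a further step's electronic reaction energy to get the one in free energy, with a margin of 1.0 kcal/mol, as far as that range reaches from the median; what the margin covers is the correction's spread, not the error of a reaction energy.

On this step, by the count of molecules alone, -94.1 kcal/mol plus 18.1 kcal/mol gives -76.0 kcal/mol, 0.2 kcal/mol from the computed -76.2 kcal/mol: inside the count's margin of 2.0 kcal/mol.

Worked with the class's median, -94.1 kcal/mol plus 19.5 kcal/mol comes to -74.6 kcal/mol, 1.6 kcal/mol from the computed -76.2 kcal/mol, outside the class's margin of 1.0 kcal/mol; the nearer estimate is the coarser one.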